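On the left stands the alcohol `C[C@H:6]([OH:5])c1ccoc1`. Its carbon C6 carries four different groups: a methyl group, a furan ring joined through a beta carbon, the hydroxyl oxygen O5 and the hydrogen H6. C6 is therefore a stereocentre as drawn, and H5 is the hydrogen on O5. The furan is a five-membered ring with one oxygen in it. Beside the alcohol stands the imine `C/[CH:4]=[N:8]/C`. Its carbon C4 carries a methyl group and one hydrogen, and its nitrogen N8 carries a methyl group and a lone pair, with a double bond between C4 and N8. Drawn with labels, the whole step is `C[C@@H:6](c1ccoc1)[OH:5].C/[CH:4]=[N:8]/C>>C[C:6](c1ccoc1)=[O:5].C[CH2:4][NH:8]C`. As drawn, from left to right, this step is an uncatalysed transfer of two hydrogens from an alcohol to an imine.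

The four heavy atoms that react are C6 and O5 of the alcohol and C4 and N8 of the imine. Two bonds break and two bonds form. H6-C6 breaks and H6-C4 forms, which carries H6 from carbon to carbon. O5-H5 breaks and H5-N8 forms, which carries H5 from oxygen to nitrogen. Between the heavy atoms, C6-O5 rises to a double bond and C4-N8 drops to a single bond. The furan ring and the three methyl groups stand outside this list of changes. What comes out is the ketone `C[C:6](=[O:5])c1ccoc1`, whose C6 now bears only the methyl group, the furan ring and the doubly bonded O5, and is a stereocentre no longer. Its partner is the secondary amine `C[CH2:4][NH:8]C`, whose C4 now bears two hydrogens and whose N8 now bears a hydrogen.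

Both barriers are electronic energies in the gas phase, counted from the separated molecules, on geometries from B3LYP-D3(BJ)/def2-SVP. The barrier of this step: 27.1 kcal/mol at M06-2X/def2-TZVP; 26.9 kcal/mol at ωB97M-V/def2-TZVP; the move, -0.2 kcal/mol. Over 50 steps of the class, computed alike, that change has a median of -0.2 kcal/mol; its middle eight tenths run from -0.7 kcal/mol to +0.2 kcal/mol: this step lies inside that span. A small median move, -0.2 kcal/mol: what counts on a next step of this class computed alike is the allowance, 0.5 kcal/mol around the barrier at M06-2X/def2-TZVP with the median added: it held in eight of ten or more of these steps. For this step the sum is 26.9 kcal/mol and the barrier at ωB97M-V/def2-TZVP 26.9 kcal/mol: 0.0 kcal/mol apart, within the allowance; with nothing added the two barriers lie 0.2 kcal/mol apart; this step is one of the 50 steps counted.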